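`CC(C)Oc1ccccc1-[c:1]1[n:4][n:6][n:3](C)[n:2]1`

Which bonds have to be made and which broken among C1, N2, N3, N4 and N6 in `CC(C)Oc1ccccc1-[c:1]1[n:4][n:6][n:3](C)[n:2]1>>CC(C)Oc1ccccc1[C:1]#[N+:2][N-:3]C.[N:4]#[N:6]`, and what does the barrier of this step say for a next step of its class?

The step drawn here, read from left to right, is a loss of dinitrogen from a 2,5-disubstituted tetrazole to a nitrile imine.

Two ring bonds have to break, C1-N4 and N3-N6, and no bond forms between atoms that are apart in the reactant. The reactant `CC(C)Oc1ccccc1-[c:1]1[n:4][n:6][n:3](C)[n:2]1` holds a five-membered ring of one carbon and four nitrogens, running C1, N4, N6, N3, N2 and back to C1, and it is drawn with no formal charges. C1 is the one carbon of that ring. It carries a benzene ring, and the neighbouring carbon of that benzene ring bears an isopropoxy group through its oxygen. N3 carries a methyl group, while N2, N4 and N6 carry no substituent. Cutting C1-N4 and N3-N6 takes N4 and N6 out of the ring as one unit, still joined to each other, and the five-membered ring is gone. That unit is dinitrogen, `[N:4]#[N:6]`, with N6-N4 drawn as a triple bond. The other product, `C[N-:3][N+:2]#[C:1]c1ccccc1OC(C)C`, is an open chain of C1, N2 and N3: C1-N2 is drawn as a triple bond, N2 bears a formal positive charge, and N3 bears a formal negative charge and keeps its methyl group. C1 keeps its benzene ring, and the isopropoxy group is drawn the same on both sides of the arrow.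

Geometries from B3LYP-D3(BJ)/def2-SVP; on them electronic energies in the gas phase, barriers from the reactant at its lowest located minimum. At B3LYP/def2-SVP this step's barrier is 41.7 kcal/mol, at B3LYP-D3(BJ)/def2-SVP 41.5 kcal/mol: a move by -0.2 kcal/mol. Its class, 171 steps computed alike, has a median of -0.1 kcal/mol for that change, with eight of ten from -0.6 kcal/mol to +0.2 kcal/mol: this step lies inside that span. A small median move, -0.1 kcal/mol: what counts on a next step of this class computed alike is the allowance, 0.5 kcal/mol around the barrier at B3LYP/def2-SVP with the median added: it held in eight of ten or more of these steps. For this step the sum is 41.6 kcal/mol and the barrier at B3LYP-D3(BJ)/def2-SVP 41.5 kcal/mol: 0.1 kcal/mol apart, within the allowance; taken as it is, the barrier at B3LYP/def2-SVP misses that at B3LYP-D3(BJ)/def2-SVP by 0.2 kcal/mol; this step is one of the 171 steps counted.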